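The reactant `[H]/N=C1\[C-:1](C)[C@@H:2](O)[N+:4]1=[O:7]` is a four-membered ring. Its members are the carbanionic carbon C1, which bears a methyl group, the carbon C2, which bears a hydroxyl group and a hydrogen, the positively charged nitrogen N4, which carries the oxygen O7 by a double bond, and a ring carbon with an exocyclic imine nitrogen. That imine carbon lies between C1 and N4. The formal negative charge on C1 thus stands next to C2, and C2 is in turn bonded to the cationic N4.

In the product `[H]/N=C(\[C:1](C)=[CH:2]/O)[N:4]=[O:7]` the ring is gone. C2-N4 breaks. C1-C2 rises to a double bond, with the methyl group at one end and the hydroxyl group at the other. N4 remains attached to the imine carbon and keeps its double bond to O7, now drawn as a neutral nitroso group, and both formal charges have vanished. One bond breaks and none forms.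

The saddle point of this ring opening and the minima on both sides of it were optimised at B3LYP-D3(BJ)/def2-SVP; each further level enters as a single point on those structures. How high is the barrier at the level of the optimisation? What do the other levels give for the same step? By how much does each differ from the first?

On conventions: unless something else is named, an energy here is an electronic energy at B3LYP-D3(BJ)/def2-SVP in the gas phase, and a barrier is counted from the minimum at the reactant end of the path. For the opening of the ring the calculation yields a barrier of 9.6 kcal/mol in electronic energy above the minimum at the reactant end of the path at B3LYP-D3(BJ)/def2-SVP in the gas phase. With the dispersion term left out, the result is a barrier of 9.9 kcal/mol in electronic energy above the minimum at the reactant end of the path at B3LYP/def2-SVP//B3LYP-D3(BJ)/def2-SVP in the gas phase. The third level assigns the step a barrier of 10.7 kcal/mol in electronic energy above the minimum at the reactant end of the path at ωB97M-V/def2-TZVP//B3LYP-D3(BJ)/def2-SVP in the gas phase.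

The reaction energies are treated separately. At the level of the optimisation the step has a reaction energy of -26.3 kcal/mol in electronic energy between the minima at the two ends of the path at B3LYP-D3(BJ)/def2-SVP in the gas phase. Next comes a reaction energy of -25.4 kcal/mol in electronic energy between the minima at the two ends of the path at B3LYP/def2-SVP//B3LYP-D3(BJ)/def2-SVP in the gas phase. The last entry is a reaction energy of -27.7 kcal/mol in electronic energy between the minima at the two ends of the path at ωB97M-V/def2-TZVP//B3LYP-D3(BJ)/def2-SVP in the gas phase.

There remain the shifts of the barrier against the level of the geometry, in the same order of levels. As for the dispersion term, at B3LYP-D3(BJ)/def2-SVP, in electronic energy, the D3(BJ) dispersion term moves the barrier, counted from the minimum at the reactant end of the path, by 0.4 kcal/mol, which counts as about the same. For the third level, going from B3LYP-D3(BJ)/def2-SVP to ωB97M-V/def2-TZVP//B3LYP-D3(BJ)/def2-SVP, in electronic energy in the gas phase, raises the barrier, counted from the minimum at the reactant end of the path, by 1.1 kcal/mol.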